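What the forecaster had: the structures, the bonds that change, the level, the medium and the question asked. What it lacked: every number of the calculation. The reaction as drawn:

`c1ccccc1C(N(c1nc2nn(C)cc2[c:5](n1)[Cl:4])C(=O)c1ccccc1)=O.c1[c:9](cccc1)[O-:2]>>c1(ccccc1)C(=O)N(C(=O)c1ccccc1)c1nc2c(cn(n2)C)[c:5](n1)[O:2][c:9]1ccccc1.[Cl-:4]`

The step is an attack by an anionic nucleophile at an aromatic carbon that bears a halogen. In the reactants, C5 carries Cl4, and O2 carries the negative charge and is bonded to C9 of the phenyl ring. Between the two sides, C5-O2 forms and C5-Cl4 breaks.

The forecaster reasoned that C5 should be strongly activated, since incoming negative charge could spread onto two ring nitrogens. It reasoned that the imide-type dibenzoylamino group would withdraw further electron density. It thought that the fused pyrazole ring would donate somewhat, but that this would fall short of offsetting the pull. The forecaster argued that in the gas phase charge should move readily from the phenoxide into the ring. The forecaster concluded that these features should keep the barrier down. The forecaster expected the ring to absorb much of the charge, so the carbon-chlorine bond should be stretched. The forecaster pictured the carbon-oxygen bond as substantially formed, and it expected the two partial bonds to be nearly equal in length.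

Now the calculation. The source of both energies and geometries is OrbMol v2 (a neural network potential). For the energies, the measure is gas-phase free energy (1 atm, 298 K, low modes treated after Grimme), from the complex of the two partners.

The climb comes out as a 10.7 kcal/mol barrier. The blind forecast of 8.0 kcal/mol for the barrier came out 2.7 kcal/mol too low. The step as a whole carries a -21.8 kcal/mol reaction energy between the path's two minima, with the products still together as one complex. The start is one located arrangement of the partners, in one conformer, which need not be the lowest.

Next, the saddle point itself. GFN2-xTB supplied the Wiberg bond orders and the charges. Charge comes up here too: the phenoxide has given up electron density at the transition state, and the substrate has taken up electron density at the transition state. The two bonds named above appear there with a bond order of 0.32 for C5-O2 in the transition structure and a bond order of 0.94 for C5-Cl4. The phenoxide's own carbon-oxygen link, which is drawn single on both sides, appears with a bond order of 1.29 for C9-O2.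

Now the distances, taking the bond to chlorine. The reactant side has C5-Cl4 at 1.73 Å at the start of the path, and the saddle point has a C5-Cl4 separation of 1.75 Å at the saddle. The forecast of 1.92 Å for C5-Cl4 turned out 0.17 Å too long.

Last, the bond to oxygen. The product side has C5-O2 of length 1.34 Å in the path's last minimum, and the saddle point has C5-O2 at 2.06 Å at the saddle point. The guess of 1.92 Å for C5-O2 came out 0.14 Å too short. The potential approximates ωB97M-V with def2-TZVPD. A correction fitted to DFT on similar steps lowered the energy of the saddle point by three tenths of a kcal/mol.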